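Note to self: read the drawing before anything else. The reaction as drawn is `Fc1ccccc1[C:6]#[N+:3][S-:8].COC[C:1]#[CH:4]>>COC[c:1]1[c:6](-c2ccccc2F)[n:3][s:8][cH:4]1`. On the left partner, C6 carries a fluorophenyl ring and is triply bonded to N3. N3 has the formal plus charge, and S8 at the end of the chain has the formal minus charge. In the alkyne, C1 carries the methoxymethyl group and C4 carries only hydrogen. C6-C1 and S8-C4 are the two new bonds. The drawn product has a five-membered ring.

As drawn, from left to right, this step is a 1,3-dipolar cycloaddition of a nitrile sulfide to an alkyne.

The forecaster reasoned that this dipole was fragile and high in energy. It should bend easily toward the transition state, and its frontier orbitals should lie close to those of a simple alkyne. The forecaster judged the barrier from that picture of a reactive dipole meeting an unactivated alkyne. The forecaster expected a strongly downhill reaction. Two pi bonds should be traded for two sigma bonds. A weak dipole should be consumed, and an aromatic ring should be created.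

Now to energies, beginning with the climb from the two molecules to the saddle point. What follows is electronic energy at ωB97M-V/def2-TZVP on geometries from B3LYP-D3(BJ)/def2-SVP in the gas phase wherever nothing else is named, with each barrier counted from the separated molecules. The calculation has a barrier in electronic energy above the separated molecules at ωB97M-V/def2-TZVP//B3LYP-D3(BJ)/def2-SVP in the gas phase that comes to 9.9 kcal/mol. On the height of that saddle point: the blind forecast of 13.0 kcal/mol for the barrier in electronic energy above the separated molecules at ωB97M-V/def2-TZVP//B3LYP-D3(BJ)/def2-SVP in the gas phase was 3.1 kcal/mol too high.

Where does the count start? The complex is a second starting point, and the saddle point has a barrier in electronic energy above the complex of the two partners at ωB97M-V/def2-TZVP//B3LYP-D3(BJ)/def2-SVP in the gas phase that comes to 17.6 kcal/mol. Next, the gap between the two starting points, taken on the geometry's own level. Counted from the complex of the two partners the barrier in electronic energy at B3LYP-D3(BJ)/def2-SVP in the gas phase is 10.2 kcal/mol higher than counted from the separated molecules. One caution: in a basis of this size each partner borrows the other's basis functions once the two are close, which lowers the complex and the transition state by a few kcal/mol against the separated molecules (basis-set superposition).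

Now hold the structures fixed and change only the method behind the energies. Keeping the structures of the saddle point and of the minima on both sides as B3LYP-D3(BJ)/def2-SVP gave them, the barrier in electronic energy above the separated molecules in the gas phase is 5.2 kcal/mol at B3LYP-D3(BJ)/def2-SVP, 5.5 kcal/mol at B3LYP-D3(BJ)/6-31G(d), 10.5 kcal/mol at M06-2X/6-311+G(d,p), 12.7 kcal/mol at ωB97X-D/def2-TZVP and 9.9 kcal/mol at ωB97M-V/def2-TZVP. Step by step against the geometry's level, going from B3LYP-D3(BJ)/def2-SVP to B3LYP-D3(BJ)/6-31G(d)//B3LYP-D3(BJ)/def2-SVP, in electronic energy in the gas phase, moves the barrier, counted from the separated molecules, by 0.4 kcal/mol, which counts as about the same. Then, going from B3LYP-D3(BJ)/def2-SVP to M06-2X/6-311+G(d,p)//B3LYP-D3(BJ)/def2-SVP, in electronic energy in the gas phase, raises the barrier, counted from the separated molecules, by 5.3 kcal/mol. And going from B3LYP-D3(BJ)/def2-SVP to ωB97X-D/def2-TZVP//B3LYP-D3(BJ)/def2-SVP, in electronic energy in the gas phase, raises the barrier, counted from the separated molecules, by 7.5 kcal/mol.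

Last question: where does the step lead? The path has a reaction energy of -80.1 kcal/mol in electronic energy between the minima at the two ends of the path at ωB97M-V/def2-TZVP//B3LYP-D3(BJ)/def2-SVP in the gas phase. The geometry's method gives a reaction energy of -71.3 kcal/mol in electronic energy between the minima at the two ends of the path at B3LYP-D3(BJ)/def2-SVP in the gas phase. The step also has a reaction energy of -87.8 kcal/mol in electronic energy between the separate, relaxed molecules of the two sides at ωB97M-V/def2-TZVP//B3LYP-D3(BJ)/def2-SVP in the gas phase. The blind forecast of -82.0 kcal/mol for the reaction energy in electronic energy between the separate, relaxed molecules of the two sides at ωB97M-V/def2-TZVP//B3LYP-D3(BJ)/def2-SVP in the gas phase was 5.8 kcal/mol too high.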